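Before any energy, what does the drawing itself establish? In `[CH2:1]=[CH:2][C:5](=[CH2:6])F` a chain of four carbons carries two double bonds. C5 bears the fluorine atom, and its neighbour C6 is a methylene end. On the other side of C5 stands C2, which bears one hydrogen and is joined to the second methylene end, C1. In `[O:4]=[CH:9]Cc1c(F)c(F)c(F)c(F)c1F` the carbonyl carbon C9 bears one hydrogen and a methylene group, and that methylene group links it to a benzene ring with five fluorine atoms. O4 is the carbonyl oxygen.

The reaction as drawn is `F[C:5]([CH:2]=[CH2:1])=[CH2:6].Fc1c(F)c(F)c(C[CH:9]=[O:4])c(F)c1F>>Fc1c(F)c(F)c(C[C@@H:9]2[CH2:6][C:5](F)=[CH:2][CH2:1][O:4]2)c(F)c1F`. As drawn, from left to right, this step is a hetero-Diels-Alder reaction of a diene with a heterodienophile. Two bonds form, C6-C9 and C1-O4. C9-O4, C6-C5 and C2-C1 each drop to a single bond, and C5-C2 rises to a double bond. A six-membered ring closes, with the fluorine atom on its double bond.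

The calculation follows this step through an exo transition state whose reacting atoms form a ring of six atoms. How high does that saddle point stand? And what exactly does the word barrier mean: which energy, counted from where, at which level, in which medium? Here, unless the sentence names something else, read every energy as electronic energy at ωB97M-V/def2-TZVP on geometries from B3LYP-D3(BJ)/def2-SVP in the gas phase and every barrier as measured from the separated molecules. On those terms the calculation arrives at a barrier of 24.7 kcal/mol at ωB97M-V/def2-TZVP//B3LYP-D3(BJ)/def2-SVP in the gas phase, in electronic energy, above the separated molecules.

Does that number depend on the level? Keeping the same geometries, the barrier in electronic energy above the separated molecules in the gas phase, always with the saddle point and the minima on both sides as optimised at B3LYP-D3(BJ)/def2-SVP, comes to 19.2 kcal/mol at B3LYP-D3(BJ)/def2-SVP, 17.9 kcal/mol at B3LYP-D3(BJ)/6-31G(d), 23.6 kcal/mol at M06-2X/6-311+G(d,p), 24.9 kcal/mol at M06-2X/def2-TZVP and 24.7 kcal/mol at ωB97M-V/def2-TZVP. How far does each value lie from the one at the level that supplied the geometries? From B3LYP-D3(BJ)/def2-SVP to B3LYP-D3(BJ)/6-31G(d)//B3LYP-D3(BJ)/def2-SVP the barrier, counted from the separated molecules, falls by 1.3 kcal/mol; both barriers are in electronic energy in the gas phase. Next, from B3LYP-D3(BJ)/def2-SVP to M06-2X/6-311+G(d,p)//B3LYP-D3(BJ)/def2-SVP the barrier, counted from the separated molecules, rises by 4.4 kcal/mol; both barriers are in electronic energy in the gas phase. And from B3LYP-D3(BJ)/def2-SVP to M06-2X/def2-TZVP//B3LYP-D3(BJ)/def2-SVP the barrier, counted from the separated molecules, rises by 5.7 kcal/mol; both barriers are in electronic energy in the gas phase.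

One assumption remains to be tested: what becomes of the barrier once a continuum surrounds the molecules? The barrier, counted from the separated molecules, rises by 1.5 kcal/mol on the way from the gas phase into a conductor-like polarizable continuum model of acetonitrile, at B3LYP-D3(BJ)/def2-SVP, in electronic energy. With a second model of that solvent, the barrier, counted from the separated molecules, moves by 1.0 kcal/mol on the way from the gas phase into the SMD (solvation model based on density) continuum model of acetonitrile, at B3LYP-D3(BJ)/def2-SVP, in electronic energy: the two values count as about the same. A different solvent comes next, and the barrier, counted from the separated molecules, moves by 0.7 kcal/mol on the way from the gas phase into a conductor-like polarizable continuum model of toluene, at B3LYP-D3(BJ)/def2-SVP, in electronic energy: the two values count as about the same. Its companion model completes the set, and the barrier, counted from the separated molecules, moves by 0.6 kcal/mol on the way from the gas phase into the SMD (solvation model based on density) continuum model of toluene, at B3LYP-D3(BJ)/def2-SVP, in electronic energy: the two values count as about the same.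

Where, then, does the step lead? The optimised structures give a reaction energy of -21.6 kcal/mol at B3LYP-D3(BJ)/def2-SVP in the gas phase, in electronic energy, between the minima at the two ends of the path. The same structures yield a reaction energy of -25.0 kcal/mol at ωB97M-V/def2-TZVP//B3LYP-D3(BJ)/def2-SVP in the gas phase, in electronic energy, between the minima at the two ends of the path.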